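Question: for the addition of `CC[C:6]#[N+:3][O-:9]` to `O=C1C=C(F)C(=O)[CH:5]=[CH:2]1`, how high is the barrier at each of the levels applied to it?

Answer. Two bonds have to be made: C6-C2 forms and O9-C5 forms. No bond is broken outright. In the drawn structures the triple bond C6-N3 drops to a double bond, and the double bond C2-C5 drops to a single bond. C6 carries the ethyl group and O9 bears the formal negative charge next to the positively charged N3. C2 and C5 are the two ring carbons of the quinone that both carry hydrogen; the fluorine stands on the other carbon-carbon double bond, which is left as it is. The product is `CC[C:6]1=[N:3][O:9][C@H:5]2C(=O)C(F)=CC(=O)[C@@H:2]12`, in which a new ring shares the bond between C2 and C5 with the old six-membered ring. At the saddle point the reacting atoms C6, N3, O9, C5 and C2 form a ring of five atoms.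

The saddle point and the minima on both sides were optimised at B3LYP-D3(BJ)/def2-SVP; every other level is a single point on those geometries. What does each level give for the climb from the separated molecules? And how does each differ from the geometry's own level?

A word on convention comes before the energies: unless something else is named, an energy here is an electronic energy at B3LYP-D3(BJ)/def2-SVP in the gas phase, and a barrier is counted from the separated molecules.

For the barriers, with the saddle point and the minima on both sides kept as optimised at B3LYP-D3(BJ)/def2-SVP, the barrier in electronic energy above the separated molecules in the gas phase comes to 1.8 kcal/mol at B3LYP-D3(BJ)/def2-SVP, 0.7 kcal/mol at B3LYP-D3(BJ)/6-31G(d) and 9.5 kcal/mol at ωB97X-D/def2-TZVP.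

The reaction energies are a separate matter. The geometry's own level yields a -35.5 kcal/mol reaction energy in electronic energy between the separate, relaxed molecules of the two sides at B3LYP-D3(BJ)/def2-SVP in the gas phase. Keeping the functional and changing the basis set, one obtains a -38.2 kcal/mol reaction energy in electronic energy between the separate, relaxed molecules of the two sides at B3LYP-D3(BJ)/6-31G(d)//B3LYP-D3(BJ)/def2-SVP in the gas phase. The third level returns a -37.1 kcal/mol reaction energy in electronic energy between the separate, relaxed molecules of the two sides at ωB97X-D/def2-TZVP//B3LYP-D3(BJ)/def2-SVP in the gas phase.

Now the shifts, in the same order of levels. Set against B3LYP-D3(BJ)/def2-SVP, B3LYP-D3(BJ)/6-31G(d)//B3LYP-D3(BJ)/def2-SVP lowers the barrier, counted from the separated molecules, by 1.1 kcal/mol, both in electronic energy in the gas phase. Set against B3LYP-D3(BJ)/def2-SVP, ωB97X-D/def2-TZVP//B3LYP-D3(BJ)/def2-SVP raises the barrier, counted from the separated molecules, by 7.7 kcal/mol, both in electronic energy in the gas phase.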